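`CC/[CH:8]=[CH:2]/[CH:4]=[CH2:3].N#C[C:5]#[CH:1]`

What does exchanging the ethyl group on C8 of the diene for a phenylsulfonyl group do to the barrier and to the transition state of this cycloaddition?

In `CC/[CH:8]=[CH:2]/[CH:4]=[CH2:3].N#C[C:5]#[CH:1]>>CC[C@@H:8]1[CH:2]=[CH:4][CH2:3][CH:1]=[C:5]1C#N` the ethyl group sits on C8, a carbon that takes up a new bond, and the cyano group sits on C5, its partner in that bond. In `O=S(=O)(c1ccccc1)/[CH:8]=[CH:2]/[CH:4]=[CH2:3].N#C[C:5]#[CH:1]>>N#C[C:5]1=[CH:1][CH2:3][CH:4]=[CH:2][C@H:8]1S(=O)(=O)c1ccccc1` the phenylsulfonyl group stands on the same carbon, and the rest of the drawing is unchanged. The other end of the diene, C3, is a bare methylene, and it bonds to C1 of the triple bond. Bonds C3-C1 and C8-C5 form, and a ring of six atoms closes. C4-C2 rises to a double bond, while C3-C4 and C2-C8 drop to single bonds and C1-C5 drops from a triple to a double bond.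

From these structures the forecaster reasoned that the cyano group would pull density out of the triple bond, with the diene as the donating partner. The forecaster expected the ethyl group to act as a weak donor and to raise the diene's occupied frontier orbital slightly. The forecaster thought the phenylsulfonyl group would do the opposite as a strong acceptor, leaving a weaker frontier interaction between two electron-poor partners. It reasoned that the polarisation of that diene would mismatch the required orientation, and that the large group would press on the cyano group at the place where the new bond forms. The forecaster concluded that the ethyl member would have the clearly lower barrier, and it guessed a size for the gap.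

The setting, unless another is named: electronic energy, ωB97M-V/def2-TZVP//B3LYP-D3(BJ)/def2-SVP, the gas phase, with a barrier measured from the separated molecules. The blind forecast that the ethyl member would have the lower barrier holds: the barrier in electronic energy above the separated molecules at ωB97M-V/def2-TZVP//B3LYP-D3(BJ)/def2-SVP in the gas phase for the ethyl member, 18.4 kcal/mol, is lower than that for the phenylsulfonyl member, 24.4 kcal/mol. In the calculation, the barrier in electronic energy above the separated molecules at ωB97M-V/def2-TZVP//B3LYP-D3(BJ)/def2-SVP in the gas phase of the phenylsulfonyl member lies 6.0 kcal/mol above that of the ethyl member. For the width of that gap, the blind forecast of 4.0 kcal/mol for the gap by which the ethyl member would lie below the other, both barriers taken in electronic energy above the separated molecules at ωB97M-V/def2-TZVP//B3LYP-D3(BJ)/def2-SVP in the gas phase, came out 2.0 kcal/mol too small, which counts as a hit.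

The group stands on C8. The next bond to ask about is C8-C5. C8-C5 at the transition state of the phenylsulfonyl member, 2.83 Å, is longer than that bond at the transition state of the ethyl member, 2.77 Å. Then the bond at the methylene end: C3-C1 at the transition state of the ethyl member, 2.03 Å, is longer than that bond at the transition state of the phenylsulfonyl member, 1.97 Å.

The bond orders are of Wiberg's kind, in the IAO basis, at B3LYP-D3(BJ)/def2-SVP. At the transition state of the ethyl member, C3-C1 is further along than C8-C5, and at the transition state of the phenylsulfonyl member, C8-C5 is less advanced than C3-C1. The two members are about the same in the share of its change in bond order that C3-C1 has made and the share of its change in bond order that C8-C5 has made, all at the transition state. The transition state is early in both members. At the product end of the step, the reaction energy in electronic energy between the separate, relaxed molecules of the two sides at ωB97M-V/def2-TZVP//B3LYP-D3(BJ)/def2-SVP in the gas phase for the ethyl member, -67.8 kcal/mol, is higher than that for the phenylsulfonyl member, -69.1 kcal/mol.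

Does the C8-C5 distance at the transition state go with the barrier?

In this pair the lower barrier in electronic energy above the separated molecules at ωB97M-V/def2-TZVP//B3LYP-D3(BJ)/def2-SVP in the gas phase goes with the shorter C8-C5 distance at the transition state.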